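On the nitrone `CC[N+:9](=[CH2:7])[O-:5]`, N9 carries an ethyl group and a formal positive charge, O5 carries the formal negative charge, and C7 is a plain methylene end, double-bonded to N9 and holding two hydrogens. The partner is `C[C:4]#[C:1]C=O`, a short alkyne with two different ends. C4 bears a methyl group, and C1 bears an aldehyde group, whose carbonyl carbon stands directly next to the triple bond. Neither alkyne carbon holds a hydrogen. The two ends of the alkyne differ, so the drawing has to say which atom meets which. Here the methylene end meets the carbon with the methyl group, and the nitrone oxygen meets the carbon with the aldehyde group. C7-C4 forms as a new carbon-carbon bond, and O5-C1 forms as a new carbon-oxygen bond. In the same step, C7-N9 drops to a single bond, and C4-C1 goes from a triple bond to a double bond. The product `CC[N:9]1[CH2:7][C:4](C)=[C:1](C=O)[O:5]1` is a new ring of five atoms, and N9 and O5 carry no formal charge in it.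

For this reaction's class there is a card (the numbers of one class's reactions, counted together), made from 57 reactions that we computed ourselves; as drawn, each is a 1,3-dipolar cycloaddition of a nitrone to an alkyne; without exception they pair a nitrone with a disubstituted alkyne. The level is ωB97M-V/def2-TZVP//B3LYP-D3(BJ)/def2-SVP in the gas phase, the energies are electronic, and a barrier counts from the separated molecules. From 6.5 kcal/mol to 14.5 kcal/mol run the middle eight tenths of the card's barriers; the median of all is 12.0 kcal/mol. For a member left out, the estimate by the others' median lies 2.3 kcal/mol from its calculated barrier on the mean; it comes within two kcal/mol for 61% of the members. The card's estimate for this reaction, made without it, comes to 12.0 kcal/mol. This reaction's own calculation finds a barrier of 11.6 kcal/mol. This reaction's barrier falls inside the span of eight of ten of the card's barriers. The estimate missed by 0.4 kcal/mol, too high; that is smaller than the card's mean error of 2.3 kcal/mol. At the saddle point, C7-C4: between 2.07 Å and 2.28 Å in eight of ten of the card's reactions, 2.20 Å by the card's estimate, 2.00 Å in the calculation; O5-C1: between 2.02 Å and 2.32 Å in eight of ten of the card's reactions, 2.12 Å by the card's estimate, 2.37 Å in the calculation.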